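`C[C@@:7]1(c2ccccc2)[CH2:1][CH:8]=[N:6]1>>C/[C:7](c1ccccc1)=[N:6]\[CH:8]=[CH2:1]`

`C[C@@:7]1(c2ccncc2)[CH2:1][CH:8]=[N:6]1>>C/[C:7](c1ccncc1)=[N:6]\[CH:8]=[CH2:1]`

As drawn, from left to right, either reaction is a four-electron ring opening of a 1-azetine.

The single change between the two structures is one ring atom in the group on C7: the phenyl member carries a phenyl ring there, and the 4-pyridyl member carries a six-membered ring in which a nitrogen takes the place of the carbon opposite the point of attachment. The rest of the two drawings is identical. Each starting molecule is a four-membered ring of C7, C1, C8 and N6, with a double bond between C8 and N6. C7 carries the methyl group and the varied ring, C1 is a methylene, and C8 has one hydrogen. In both members C1-C7 breaks and the ring opens. No new bond forms between atoms that were apart. C1-C8 rises to a double bond, N6-C7 rises to a double bond, and C8-N6 drops to a single bond. The varied group sits directly on C7, an atom that loses a bond, and the nitrogen of the 4-pyridyl ring stands four bonds from C7. Each product is an open chain: C7 keeps its methyl group and its ring and is double-bonded to N6, and N6 carries a vinyl group made of C8 and C1.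

No lower barrier is named where the two lie within 1.0 kcal/mol; both levels use one set of geometries, optimised at B3LYP-D3(BJ)/def2-SVP; the zero of both barriers is the reactant at its lowest located minimum; the kind of energy and the medium stay the same throughout: electronic energy, in the gas phase.

The phenyl member comes to a barrier of 30.4 kcal/mol at B3LYP-D3(BJ)/def2-SVP, the 4-pyridyl member to one of 31.6 kcal/mol, a gap of 1.2 kcal/mol with the phenyl member as the lower.

For the phenyl member the barrier at B3LYP-D3(BJ)/def2-TZVP is 29.0 kcal/mol, for the 4-pyridyl member it is 30.3 kcal/mol; the phenyl member's is the lower by 1.3 kcal/mol.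

Set against B3LYP-D3(BJ)/def2-SVP, B3LYP-D3(BJ)/def2-TZVP moves the phenyl member's barrier by -1.4 kcal/mol and the 4-pyridyl member's by -1.3 kcal/mol: the gap (the 4-pyridyl member's barrier less the phenyl member's) goes from +1.2 kcal/mol to +1.3 kcal/mol and so moves by 0.1 kcal/mol.

Taking the counted pairs of the class together, 399 pairs of 336 reactions, a gap moves by 0.3 kcal/mol in the median where a barrier moves by 1.3 kcal/mol (sizes alone), and by 1.0 kcal/mol or less in eight pairs of ten; where the gap is called at B3LYP-D3(BJ)/def2-SVP, in 266 pairs, the order holds at B3LYP-D3(BJ)/def2-TZVP in 243, turns in none and is too close to call in 23; this pair is among those counted.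

When a further pair of the class is taken up, the gap at B3LYP-D3(BJ)/def2-TZVP is usually found within 1.0 kcal/mol of the gap at B3LYP-D3(BJ)/def2-SVP; against a gap's 0.3 kcal/mol, a barrier's own median move is 1.3 kcal/mol: twice as much or more; the 1.0 kcal/mol comes from the spread of the gaps' moves and says nothing of the error of either level.

For this pair the gap's move is 0.1 kcal/mol: within the 1.0 kcal/mol that covers eight cases of ten; the pair's order holds: the phenyl member has the lower barrier at B3LYP-D3(BJ)/def2-SVP and at B3LYP-D3(BJ)/def2-TZVP.

How often such an estimate holds was counted on some computed cases of the class; for further cases it may hold less often.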